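Which bonds have to be made and broken in `C1CC1[C@H]1C[C@H:7]2[CH:8]=[N:4][C@@H:9]1[N:2]=[N:5]2>>C1CC1[C@H]1C[CH:7]=[CH:8][N:4]=[CH:9]1.[N:5]#[N:2]`?

As drawn, from left to right, this step is a retro-Diels-Alder loss of dinitrogen from the bicyclic adduct of an azine and an alkene.

Nothing has to be made between atoms that stood apart; C7-N5 and N2-C9 break. Look at the reactant, `[CH:8]1=[N:4][C@@H:9]2[N:2]=[N:5][C@H:7]1C[C@@H]2C1CC1`, to see where these two bonds lie. It is a bicycle with two bridgehead carbons, C7 and C9, each bearing one hydrogen. Three bridges of two atoms join them. One bridge is the doubly bonded nitrogen pair, with N5 bonded to C7 and N2 bonded to C9. A second is the carbon-nitrogen double bond, with C8 on C7 and N4 on C9. The third holds a methylene group on C7 and, on C9, a ring carbon that carries the cyclopropyl group. N5-N2 rises to a triple bond, and this pair leaves as dinitrogen, `N#N`. The other product, `[CH:7]1=[CH:8][N:4]=[CH:9][C@@H](C2CC2)C1`, is a single six-membered ring with N4 as its one nitrogen. In that ring C7-C8 rises to a double bond, C9-N4 rises to a double bond, and N4-C8 drops to a single bond.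

Electronic energies in the gas phase, barriers from the reactant at its lowest located minimum; both levels on geometries from B3LYP-D3(BJ)/def2-SVP. The barrier of this step: 7.7 kcal/mol at B3LYP/def2-SVP; 7.9 kcal/mol at B3LYP-D3(BJ)/def2-SVP; the move, +0.2 kcal/mol. Its class, 376 steps computed alike, has a median of +0.3 kcal/mol for that change, with eight of ten from +0.1 kcal/mol to +0.6 kcal/mol: this step lies inside that span. In the median the class hardly moves, by +0.3 kcal/mol: what matters is the allowance; for a next step of this class computed alike, add the class's median to its barrier at B3LYP/def2-SVP and allow 0.3 kcal/mol either way for the barrier at B3LYP-D3(BJ)/def2-SVP: in the class itself that held for eight of ten or more of the steps. This step's own two misses: 0.2 kcal/mol with nothing added, 0.1 kcal/mol with the median added (8.0 kcal/mol against 7.9 kcal/mol); the second is within the allowance. The 376 steps counted include this step.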